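`O=[C:9]=[CH2:8].FC[C:5]#[CH:7]`

You start with the labelled atoms C5, C7, C8 and C9: which bonds between them have to be made, and which broken? Here is the step as drawn: `O=[C:9]=[CH2:8].FC[C:5]#[CH:7]>>O=[C:9]1[CH2:8][CH:7]=[C:5]1CF`. As drawn, from left to right, this step is a [2+2] cycloaddition of a ketene with an alkyne to a cyclobutenone.

On the left stand two molecules. The ketene `[CH2:8]=[C:9]=O` has C9 doubly bonded to its oxygen and to the methylene carbon C8. The alkyne `[CH:7]#[C:5]CF` has the triple bond C5-C7, with one hydrogen on C7 and the fluoromethyl group on C5. And on the right? The product `O=[C:9]1[CH2:8][CH:7]=[C:5]1CF` holds these four carbons in one four-membered ring. What is new there? C8-C7 forms, and C9-C5 forms. What is gone? C8-C9 drops to a single bond, and C5-C7, triple on the left, is a double bond on the right.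

The comparison is of electronic energies in the gas phase; reaction energies are differences between the separate, relaxed molecules of the two sides; both levels are run on one set of geometries, from B3LYP-D3(BJ)/def2-SVP. From B3LYP/def2-SVP to B3LYP-D3(BJ)/def2-SVP this step's reaction energy goes from -39.4 kcal/mol to -43.1 kcal/mol, a shift of -3.7 kcal/mol. For this class (76 counted steps), the shift has a median of -5.5 kcal/mol, eight of ten from -7.5 kcal/mol to -4.1 kcal/mol; this step is among those counted and lies over that span. For a further step in this class, its reaction energy at B3LYP/def2-SVP less 5.5 kcal/mol stands for the one at B3LYP-D3(BJ)/def2-SVP, give or take 2.0 kcal/mol (how far that span reaches from its median); the margin tells how well the one level can stand in for the other in this class, not how accurate either is. For this step the rule yields -39.4 kcal/mol less 5.5 kcal/mol, that is -44.9 kcal/mol; at B3LYP-D3(BJ)/def2-SVP the calculation gives -43.1 kcal/mol, 1.8 kcal/mol away, inside the margin; since the margin is the span's longer side, a step beyond the end nearer the median can still lie inside it.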